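`N#CC[CH:8]=[CH2:3].Clc1ccc([C:6](=[O:1])[O:10][OH:5])cc1>>N#CC[C@H:8]1[CH2:3][O:5]1.Clc1ccc([C:6]([OH:1])=[O:10])cc1`

`N#CC[CH:8]=[CH2:3].C1CCC([C:6](=[O:1])[O:10][OH:5])C1>>N#CC[C@@H:8]1[CH2:3][O:5]1.C1CCC([C:6]([OH:1])=[O:10])C1`

The two reactions drawn here belong to one class: read from left to right, each is an epoxidation of an alkene by a peracid (the Prilezhaev reaction).

Apart from the stereo mark at C8, the single change between the two drawings is the group on C6 of the peracid: a 4-chlorophenyl group in the 4-chlorophenyl member, a cyclopentyl group in the cyclopentyl member. The two epoxides are drawn as mirror images, but each reaction gives both enantiomers. The alkene is the same molecule in both, a terminal alkene joined through a methylene link to a cyano group. C3 is its bare methylene end, and C8 is the inner alkene carbon, the one that carries the link. In the peracid, C6 is double-bonded to O1 and single-bonded to O10; O10 is bonded to O5, and O5 carries H5.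

The bond changes are drawn alike in both reactions. O5 is the oxygen handed over to the alkene: C3-O5 forms and C8-O5 forms. The O5-O10 bond breaks, the O5-H5 bond breaks, and H5-O1 forms. In the drawing, C3-C8 drops to a single bond, C6-O1 drops to a single bond, and O10-C6 rises to a double bond.

The changed group is bonded directly to C6. As drawn, C6 keeps its three neighbours while the order of its bonds to both oxygens changes, and it stands next to O1, which takes up H5, and next to O10, which parts from O5.

Each reaction gives an epoxide, a three-membered ring of two carbons and one oxygen, with the cyano-bearing methylene link on the ring. The other product is a carboxylic acid that still carries the member's own group.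

A gap is called only where it is larger than 1.0 kcal/mol; one set of geometries, from B3LYP-D3(BJ)/def2-SVP, serves both levels; every barrier below is an electronic energy in the gas phase; a barrier means, for both members, the height above the separated molecules. At B3LYP-D3(BJ)/def2-SVP the barrier is 14.9 kcal/mol for the 4-chlorophenyl member and 15.8 kcal/mol for the cyclopentyl member: the two lie 0.9 kcal/mol apart, too close to call. The 4-chlorophenyl member comes to a barrier of 26.0 kcal/mol at ωB97M-V/def2-TZVP, the cyclopentyl member to one of 28.0 kcal/mol; between the two lies a gap of 2.0 kcal/mol, the 4-chlorophenyl member being the lower. Set against B3LYP-D3(BJ)/def2-SVP, ωB97M-V/def2-TZVP moves the 4-chlorophenyl member's barrier by +11.1 kcal/mol and the cyclopentyl member's by +12.2 kcal/mol: the gap (the cyclopentyl member's barrier less the 4-chlorophenyl member's) goes from +0.9 kcal/mol to +2.0 kcal/mol and so moves by 1.1 kcal/mol. For the 474 pairs counted in this class, which 397 reactions make up, the median size of a barrier's move is 11.5 kcal/mol, that of a gap's move 0.7 kcal/mol; 1.3 kcal/mol or less is the move of eight gaps in ten; 354 of the pairs have a gap that is called at B3LYP-D3(BJ)/def2-SVP: at ωB97M-V/def2-TZVP the order is kept in 334 of these, turned round in 2 and too close to call in 18; this pair is one of those counted. As for a further pair of this class, the gap at ωB97M-V/def2-TZVP is usually found within 1.3 kcal/mol of the gap at B3LYP-D3(BJ)/def2-SVP; a single barrier is another matter: its median move, 11.5 kcal/mol, is at least twice the gap's, 0.7 kcal/mol; what is counted is what the change of level does to a pair's gap, not the error of either level. For this pair the gap's move is 1.1 kcal/mol: within the 1.3 kcal/mol that covers eight cases of ten; at B3LYP-D3(BJ)/def2-SVP the two are too close to call; at ωB97M-V/def2-TZVP the 4-chlorophenyl member has the lower barrier.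

How often such an estimate holds was counted on some computed cases of the class; for further cases it may hold less often.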